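Let us start with what is on the board: `[N-:1]=[N+:3]=[O:4].COC(OC)/[CH:2]=[CH:6]/C>>COC(OC)[C@@H:2]1[O:4][N:3]=[N:1][C@H:6]1C`. One molecule is a row of three atoms: N1 stands at one end with a formal negative charge, N3 stands in the middle with a formal positive charge, and O4 stands at the other end, doubly bonded to N3. The other molecule has a double bond between C2 and C6. C2 bears a hydrogen and a carbon that holds two methoxy groups. C6 bears a hydrogen and a methyl group. So each carbon of the double bond has one substituent, and the two substituents differ: one carries two oxygens, the other is a methyl group.

The step drawn here, read from left to right, is a 1,3-dipolar cycloaddition of nitrous oxide to an alkene.

Comparing the two sides, we read off two new bonds: O4-C2 forms and N1-C6 forms. The oxygen end of the row thus joins the carbon next to the two methoxy groups, and the nitrogen end joins the carbon with the methyl group. The right-hand side is a five-membered ring of one oxygen, two nitrogens and two carbons. All five ring atoms come from the two molecules on the left: N1, N3 and O4 from one, C2 and C6 from the other. In the drawing, C2-C6 drops to a single bond, and O4-N3 drops to a single bond.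

The drawing leaves open where the transition state lies and how high it stands. We fix our terms for the walk along the path. For the bonds, the charges are IAO charges and the bond orders are of Wiberg's kind, in the IAO basis. For the energies, unless something else is named, barriers are counted from the complex of the two partners and given in electronic energy, in the gas phase, at B3LYP-D3(BJ)/def2-SVP.

We walk from the reactant end and keep our eyes on the pairs O4-C2 and N1-C6. 24% of the way along the stretch of the path in which the bonds change, the electronic energy at B3LYP-D3(BJ)/def2-SVP in the gas phase lies 24.6 kcal/mol above the complex of the two partners; O4-C2 measures 2.27 Å (bond order 0.15), N1-C6 measures 2.22 Å (0.19).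

Where does the transition state lie? The transition state is reached at 45% of the stretch of the path in which the bonds change.

How far have the bond changes come there? Judged by how far the bond changes have come at the transition state, 40% on average (under 40% early, over 60% late), the transition state is central; the per cent of the stretch says where it lies on the way, which is another measure.

How high does that point stand? The calculation finds a barrier that comes to 28.7 kcal/mol above the complex of the two partners, in electronic energy at B3LYP-D3(BJ)/def2-SVP in the gas phase. Beside that figure we set a barrier that comes to 32.5 kcal/mol above the complex of the two partners, in electronic energy at ωB97M-V/def2-TZVP//B3LYP-D3(BJ)/def2-SVP in the gas phase. The path has a single stage.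

Now we return to the same two pairs, O4-C2 and N1-C6. 74% of the way along the stretch of the path in which the bonds change, the electronic energy at B3LYP-D3(BJ)/def2-SVP in the gas phase lies 18.8 kcal/mol above the complex of the two partners; O4-C2 measures 1.83 Å (bond order 0.64), N1-C6 measures 1.71 Å (0.78).

The path goes on beyond the point at 74% of that stretch: the energy there is still 21.8 kcal/mol above the minimum at the product end of the path. For the whole step we have a reaction energy of -3.0 kcal/mol between the minima at the two ends of the path, in electronic energy at B3LYP-D3(BJ)/def2-SVP in the gas phase.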